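Two bonds have to be made in `C[C:3](=[O:6])[C:1](C1OCCO1)=[C:5]=[O:7].C1C[C:4](=[O:2])C1>>C[C:3]1=[C:1](C2OCCO2)[C:5](=[O:7])[O:2][C:4]2(CCC2)[O:6]1`: O6-C4 and C5-O2. Each of them joins an atom of one reactant to an atom of the other. O6 is the oxygen of the acetyl group in `C[C:3](=[O:6])[C:1](=[C:5]=[O:7])C1OCCO1`, and C4 is the carbonyl carbon of `[O:2]=[C:4]1CCC1`. C5 is the central carbon of the ketene unit, bonded to C1 on one side and to O7 on the other, and O2 is the oxygen on C4. No bond is drawn as broken outright; what changes elsewhere is bond order. O6-C3 drops to a single bond, C1-C5 drops to a single bond, and C4-O2 drops to a single bond, while C3-C1 rises to a double bond. C5-O7 is drawn as a double bond on both sides of the arrow. Tracing the atoms around gives the ring of the product: C3, C1, C5, O2, C4 and O6 make up a six-membered ring in `C[C:3]1=[C:1](C2OCCO2)[C:5](=[O:7])[O:2][C:4]2(CCC2)[O:6]1`. Four of those ring atoms come from the ketene partner and two from the cyclobutanone, so the reaction as drawn adds a four-atom unit across a carbonyl group. The ring keeps the methyl group on C3 and the dioxolane ring on C1, neither of which takes part in any drawn change of bonding. O7 ends as the carbonyl oxygen on C5, and C4 becomes a spiro centre, bearing both ring oxygens and shared with the four-membered carbocycle. Every atom of both reactants stays in the product, and nothing is lost.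

Energies are electronic, at B3LYP-D3(BJ)/def2-SVP; the barrier is counted from the complex of the two partners; each number in a solvent rests on single points at the gas-phase geometries and is set against the gas phase; 0.5 kcal/mol or less counts as about the same. The calculation finds a barrier of 12.8 kcal/mol in the gas phase for this step. The conductor-like model lowers the barrier by 0.8 kcal/mol in acetonitrile and lowers it by 0.4 kcal/mol in toluene: the second counts as about the same as in the gas phase. SMD lowers the barrier by 1.1 kcal/mol in acetonitrile and lowers it by 0.5 kcal/mol in toluene: the second counts as about the same as in the gas phase. For each solvent the two continuum models, the conductor-like one and SMD, give barriers within 0.5 kcal/mol of each other. Charges are IAO charges. As drawn, the labelled atoms are the acetyl carbon C3 and its oxygen O6, the ketene carbons C1 and C5 with O7 on C5, and the carbonyl carbon C4 of the cyclobutanone with its oxygen O2; at them O6-C4 and C5-O2 form, C3-C1 rises to a double bond, and O6-C3, C1-C5 and C4-O2 drop to single bonds. The labelled atoms bear about as much charge, whatever its sign, at the transition state as at the reactant end of the path. Take 100 steps computed alike whose labelled atoms bear about as much charge, signs aside, at the transition state: acetonitrile in the conductor-like model lowers the barrier in 47 of them, leaves it about the same in 35 and raises it in 18; this step is among the 47 with the lower barrier; in SMD acetonitrile lowers this step's barrier.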